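In `C=C/C=C/[c:8]1o[cH:7][cH:9][cH:6]1.O=C[C:1](F)=[CH2:5]>>C=C/C=C/[C@@:8]12O[C@@H:7]([CH:9]=[CH:6]1)[C@:1](F)(C=O)[CH2:5]2`, C8 of the furan ring on the left carries a four-carbon dienyl chain and stands next to the ring oxygen. C7, on the other side of that oxygen, carries only hydrogen. In the other molecule, C1 carries fluorine and a formyl group, and its double-bond neighbour C5 is a methylene end.

What changes between the two sides? Two bonds form, C8-C5 and C7-C1, C6-C9 gains double-bond character, and C6-C8, C7-C9 and C5-C1 drop to single bonds. The path taken here is exo, with the formyl group s-cis to the C5-C1 double bond and with six reacting atoms in the ring.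

As drawn, from left to right, this step is a Diels-Alder reaction.

What should the structures say about the climb? The forecaster judged the furan a reluctant diene. It reasoned that the aldehyde group would lower the empty orbital of the dienophile and speed the addition. The fluorine should add further polarisation, and the dienyl chain should raise the filled orbital of the diene somewhat.

And the balance of the whole step? The forecaster argued that losing the aromatic stabilisation of the furan would offset the gain of two new carbon-carbon bonds. It expected the electron-poor dienophile to make the product a bit more stable. A moderately downhill step was the expected result.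

How high is the barrier, then? Unless something else is named, an energy here is an electronic energy at ωB97M-V/def2-TZVP on geometries from B3LYP-D3(BJ)/def2-SVP in the gas phase and a barrier is counted from the separated molecules. The calculation gives a 19.8 kcal/mol barrier at ωB97M-V/def2-TZVP//B3LYP-D3(BJ)/def2-SVP in the gas phase, in electronic energy, above the separated molecules. The blind forecast of 17.0 kcal/mol for the barrier in electronic energy above the separated molecules at ωB97M-V/def2-TZVP//B3LYP-D3(BJ)/def2-SVP in the gas phase was 2.8 kcal/mol too low.

What happens to that figure under other kinds of energy? Zero-point energy is the vibrational energy that a molecule keeps even at absolute zero. Including it gives a 20.7 kcal/mol barrier at ωB97M-V/def2-TZVP//B3LYP-D3(BJ)/def2-SVP in the gas phase, in electronic energy with zero-point energy, above the separated molecules. Enthalpy comes out as a 20.2 kcal/mol barrier at ωB97M-V/def2-TZVP//B3LYP-D3(BJ)/def2-SVP in the gas phase, in enthalpy, above the separated molecules. Harmonic free energy shows a 33.9 kcal/mol barrier at ωB97M-V/def2-TZVP//B3LYP-D3(BJ)/def2-SVP in the gas phase, in free energy (harmonic, 1 atm), above the separated molecules. Treating the low modes after Grimme yields a 34.5 kcal/mol barrier at ωB97M-V/def2-TZVP//B3LYP-D3(BJ)/def2-SVP in the gas phase, in free energy (low modes after Grimme, 1 atm), above the separated molecules. The other standard state then gives a 32.6 kcal/mol barrier at ωB97M-V/def2-TZVP//B3LYP-D3(BJ)/def2-SVP in the gas phase, in free energy (low modes after Grimme, 1 M), above the separated molecules.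

Where does the step lead? It ends on a -9.9 kcal/mol reaction energy at ωB97M-V/def2-TZVP//B3LYP-D3(BJ)/def2-SVP in the gas phase, in electronic energy, between the separate, relaxed molecules of the two sides. The blind forecast of -16.0 kcal/mol for the reaction energy in electronic energy between the separate, relaxed molecules of the two sides at ωB97M-V/def2-TZVP//B3LYP-D3(BJ)/def2-SVP in the gas phase was 6.1 kcal/mol too low. The path has a -4.8 kcal/mol reaction energy at ωB97M-V/def2-TZVP//B3LYP-D3(BJ)/def2-SVP in the gas phase, in electronic energy, between the minima at the two ends of the path. The same path also shows a 5.0 kcal/mol reaction energy at B3LYP-D3(BJ)/def2-SVP in the gas phase, in electronic energy, between the minima at the two ends of the path.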